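Question: how high is the barrier of the rearrangement `C[CH:9](C)[C:4](=O)[C:2](N)=[CH2:6]>>C[CH:9](C)[C:2]1(N)[C:4](=O)[CH2:6]1`, and by how much does the number differ between the levels applied to its saddle point?

Answer. Start with the groups around the reacting atoms in `C[CH:9](C)[C:4](=O)[C:2](N)=[CH2:6]`. C4 is the carbonyl carbon; it carries the oxygen and is bonded to C9 on one side and to C2 on the other. C9 is the central carbon of the isopropyl group and holds two methyl groups. C2 bears the amino group and is joined by a double bond to the terminal methylene carbon C6. In the product `C[CH:9](C)[C:2]1(N)[C:4](=O)[CH2:6]1` the isopropyl group sits on C2, and C2, C4 and C6 make up a three-membered ring that keeps the carbonyl oxygen on C4.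

The bond changes can be read off this comparison. C9-C4 breaks and C9-C2 forms, so the isopropyl group moves from the carbonyl carbon to its neighbour. C4-C6 forms and closes the ring, while C2-C6 drops to a single bond. At the saddle point the reacting atoms form a ring of four atoms, namely C9, C4, C2 and C6.

Two questions remain open. What does it cost to reach this saddle point, and what do the other levels give for the same climb? Energies need a convention: barriers are counted from the minimum at the reactant end of the path; unless something else is named they are given in electronic energy, in the gas phase, at B3LYP-D3(BJ)/def2-SVP. All geometries were optimised at B3LYP-D3(BJ)/def2-SVP, and every other level is a single point on them.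

For the climb at the geometry's own level, the calculation finds a barrier in electronic energy above the minimum at the reactant end of the path at B3LYP-D3(BJ)/def2-SVP in the gas phase that comes to 77.1 kcal/mol. The product end of the path lies at a reaction energy in electronic energy between the minima at the two ends of the path at B3LYP-D3(BJ)/def2-SVP in the gas phase that comes to 24.6 kcal/mol.

Next comes the same name with the dispersion term left out, where the single points yield a barrier in electronic energy above the minimum at the reactant end of the path at B3LYP/def2-SVP//B3LYP-D3(BJ)/def2-SVP in the gas phase that comes to 77.2 kcal/mol. Against the geometry's own level, in electronic energy in the gas phase, the change from B3LYP-D3(BJ)/def2-SVP to B3LYP/def2-SVP//B3LYP-D3(BJ)/def2-SVP moves the barrier, counted from the minimum at the reactant end of the path, by 0.1 kcal/mol, which counts as about the same.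

Then come the two levels with the other basis set. One of them gives a barrier in electronic energy above the minimum at the reactant end of the path at M06-2X/def2-TZVP//B3LYP-D3(BJ)/def2-SVP in the gas phase that comes to 75.2 kcal/mol, along with a reaction energy in electronic energy between the minima at the two ends of the path at M06-2X/def2-TZVP//B3LYP-D3(BJ)/def2-SVP in the gas phase that comes to 21.8 kcal/mol. As for its shift, in electronic energy in the gas phase, the change from B3LYP-D3(BJ)/def2-SVP to M06-2X/def2-TZVP//B3LYP-D3(BJ)/def2-SVP lowers the barrier, counted from the minimum at the reactant end of the path, by 1.9 kcal/mol.

The remaining level returns a barrier in electronic energy above the minimum at the reactant end of the path at ωB97M-V/def2-TZVP//B3LYP-D3(BJ)/def2-SVP in the gas phase that comes to 77.3 kcal/mol, along with a reaction energy in electronic energy between the minima at the two ends of the path at ωB97M-V/def2-TZVP//B3LYP-D3(BJ)/def2-SVP in the gas phase that comes to 22.1 kcal/mol. Here, in electronic energy in the gas phase, the change from B3LYP-D3(BJ)/def2-SVP to ωB97M-V/def2-TZVP//B3LYP-D3(BJ)/def2-SVP moves the barrier, counted from the minimum at the reactant end of the path, by 0.2 kcal/mol, which counts as about the same.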